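The groups at the reacting atoms can be read off the labelled structures: `COC(=O)[c:8]1c(=O)o[cH:1][cH:7][cH:2]1.COC(=O)O[CH:4]=[CH2:9]>>COC(=O)O[C@@H:4]1[C@@:8]2(C(=O)OC)C(=O)O[C@H:1]([CH:7]=[CH:2]2)[CH2:9]1`. The step drawn here, read from left to right, is a Diels-Alder reaction of a 2-pyrone with an alkene. The pyrone `COC(=O)[c:8]1c(=O)o[cH:1][cH:7][cH:2]1` is a six-membered ring of five carbons and one oxygen. C8 carries a methyl ester group and is bonded to the lactone carbonyl carbon, which is bonded in turn to the ring oxygen. C1 bears a hydrogen and that same ring oxygen. C2 and C7 each bear one hydrogen and link C8 to C1 through the chain C8, C2, C7, C1. With localised bonds, this chain has double bonds between C8 and C2 and between C7 and C1, and a single bond between C2 and C7. The alkene `COC(=O)O[CH:4]=[CH2:9]` is methyl vinyl carbonate: C4 bears a hydrogen and the oxygen of the carbonate group, and C9 is a methylene end. Two bonds form: C8-C4 joins the ester-bearing ring carbon to the carbonate-bearing alkene carbon, and C1-C9 joins the oxygen-bearing ring carbon to the methylene end. In the same step, C8-C2 drops to a single bond, C7-C1 drops to a single bond, C4-C9 drops to a single bond, and C2-C7 rises to a double bond. The product `COC(=O)O[C@H:4]1[CH2:9][C@H:1]2[CH:7]=[CH:2][C@:8]1(C(=O)OC)C(=O)O2` contains a new six-membered carbocycle, bridged from C8 to C1 by the lactone unit. C8 is now a quaternary carbon bearing the ester group, and C1 is a bridgehead bearing the lactone oxygen and a hydrogen. Both barriers are electronic energies in the gas phase, counted from the separated molecules, on geometries from B3LYP-D3(BJ)/def2-SVP. This step's barrier is 22.2 kcal/mol at B3LYP/def2-SVP and 9.3 kcal/mol at B3LYP-D3(BJ)/def2-SVP: it moves by -12.9 kcal/mol. That move has a median of -12.5 kcal/mol in its class (31 steps computed alike) and runs from -13.8 kcal/mol to -11.2 kcal/mol in eight of ten: this step lies inside that span. A next step of this class computed alike: its barrier at B3LYP/def2-SVP plus the class's median, give or take 1.3 kcal/mol, is what to expect at B3LYP-D3(BJ)/def2-SVP: it held in eight of ten or more of these steps. Tried on this step: 9.7 kcal/mol expected, 9.3 kcal/mol found at B3LYP-D3(BJ)/def2-SVP: off by 0.4 kcal/mol, inside the allowance.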